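Student: How high is the barrier when the ketene adds to the vinylic carbon-hydrogen bond, and how close does a forecast from the drawings alone come?

Let us begin with what the forecaster could see. It had the two reactants, `O=[C:9]=[CH2:2]` and `C=[CH:6]N=C=N`, and the single product, `C=[C:6](N=C=N)[C:9](=O)[CH3:2]`. It was also told which bonds change, and it knew the method and the medium. It saw no energy, no length and no bond order of the calculation.

The drawings say this much to anyone. C9-C6 forms and C2-H6 forms, while C6-H6 breaks. The reacting atoms C6, H6, C2 and C9 make a ring of four atoms at the transition state.

Now the reasoning. The forecaster judged the overlap in such a small ring to be poor. It reasoned that the bond from hydrogen to the vinylic carbon would have to be given up with scant compensation. The forecaster thought that the central ketene carbon would help somewhat as the site that takes up C6. It argued that the nitrogen substituent would push its electron density to the terminal methylene carbon and would do little for C6. From all this a very high barrier was expected. For the geometry, the forecaster pictured the hydrogen roughly shared between C6 and C2, so C6-H6 should be clearly stretched. It inferred that the small ring would force the heavy atoms close, so that C9-C6 should be longer than a finished single bond but substantially developed. With both changes partly made, the forecaster concluded that the transition state would be central.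

The energies are electronic energies at B3LYP-D3/TZVP in the gas phase, each side as the set optimised it, each molecule on its own: the energies and the saddle point come from the RGD1 data set, which assigned the saddle point to this reaction with a trained classifier and reports no path followed from it at a DFT level. Ours are the bond orders (Wiberg, IAO basis) and the IAO charges, at B3LYP-D3(BJ)/def2-SVP on the set's geometries.

Take the geometry of the four-atom ring next. Between the two carbon atoms, the optimised saddle point has a C9-C6 distance of 1.75 Å at the transition state. The forecast of 1.75 Å for C9-C6 was exactly right, which counts as a hit. For the bond that breaks, the same structure shows a C6-H6 distance of 1.36 Å. On this second length, the forecast of 1.45 Å for C6-H6 was 0.09 Å too long, which counts as a hit. The remaining side of the ring, where the hydrogen arrives, comes with a C2-H6 distance of 1.64 Å.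

The bond orders tell how far each bond has changed. C9-C6 has made 62% of its change in bond order, and C6-H6 has made 58% of its change in bond order. For the new bond to hydrogen, C2-H6 has made 28% of its change in bond order. On average the three forming and breaking bonds stand at 49% of their change in bond order. As to the look of the saddle point, the blind forecast that the transition state would be central holds: the saddle point is central.

Finally the energies you asked about. For the step as a whole the calculation finds a reaction energy of -29.3 kcal/mol. The way back has a reverse barrier above the product that comes to 84.9 kcal/mol. The forward climb comes out as a 55.6 kcal/mol barrier above the separate reactants. Set beside that number, the blind forecast of 78.0 kcal/mol for the barrier was 22.4 kcal/mol too high.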